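Where between the reactants and the product does the saddle point of this step lie? The step as drawn is `C[C:2]#[N+:6][C-:5](C)C.C[N:4]=[CH2:9]>>C[C:2]1=[N:6][C:5](C)(C)[N:4](C)[CH2:9]1`. As drawn, from left to right, this step is a 1,3-dipolar cycloaddition of a nitrile ylide to an imine. Partner A is `C[C:2]#[N+:6][C-:5](C)C`, which bears C2, C5 and N6, and partner B is `[CH2:9]=[N:4]C`, which bears N4 and C9. Along the chain of partner A, C2 carries one methyl group, N6 stands in the middle with a formal positive charge, and C5 carries two methyl groups and a formal negative charge. In partner B, N4 carries a methyl group and is doubly bonded to C9, a methylene end. The product joins the two ends of partner A to the two atoms of partner B, so a five-membered ring closes. Two bonds form, C2-C9 and C5-N4. The carbon with one methyl group meets the methylene end, and the carbon with two methyl groups meets the nitrogen. In the same step C9-N4 drops to a single bond, and C2-N6 drops from a triple to a double bond.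

Several questions open from this drawing. How long are the two new contacts at the saddle point, and how far has each bond come there? On which atoms does charge shift? What does each partner pay to take on the shape of the saddle point? How high is the barrier, and where does the step end?

To follow bonds and atoms along the path, note that charges are IAO charges and bond orders are Wiberg bond orders in the IAO basis. The optimised saddle point, a structure with a single imaginary frequency of 244i cm-1, has lengths of 2.27 Å for C2-C9 and 2.51 Å for C5-N4 at the transition state. The product end, for comparison, has a C2-C9 distance of 1.51 Å at the product end of the path and a C5-N4 distance of 1.48 Å. How far has each bond come in terms of order? The bond order of C5-N4 at the transition state, 0.17, is smaller than that of C2-C9, 0.30. Measured against the whole path, C2-C9 stands at 28% of its change in bond order at the transition state, and C5-N4 stands at 17% of its change in bond order. The two forming bonds have made 22% of their change in bond order on average. The bonds inside the partners have their own values at that point, with a C9-N4 bond order of 1.68 and an N6-C5 bond order of 1.48. The transition state is early, and along the path the bonds change in one stage.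

On which atoms has charge shifted by then? Partner A has C2 with a charge of -0.10 e at the reactant end of the path, which becomes C2 with a charge of 0.02 e at the transition state. In partner B the reactant end has N4 with a charge of -0.27 e at the reactant end of the path, and the transition state has N4 with a charge of -0.35 e at the transition state.

The energies come next, and unless the sentence names something else, read every energy as electronic energy at B3LYP-D3(BJ)/def2-SVP in the gas phase and every barrier as measured from the separated molecules. The complex faces a barrier that comes to 5.5 kcal/mol in electronic energy above the complex of the two partners at B3LYP-D3(BJ)/def2-SVP in the gas phase. Counted from the complex of the two partners the barrier in electronic energy at B3LYP-D3(BJ)/def2-SVP in the gas phase is 6.7 kcal/mol higher than counted from the separated molecules. Keep basis-set superposition in mind: with a double-zeta basis, partners that sit close use each other's basis functions, so the complex and the saddle point both come out a few kcal/mol too low relative to the separated molecules. The calculation gives a barrier that comes to -1.2 kcal/mol in electronic energy above the separated molecules at B3LYP-D3(BJ)/def2-SVP in the gas phase. The minus sign means that the saddle point lies below the separated molecules, which first bind to the complex.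

What does each partner pay to reach its shape? The electronic distortion energy of partner A at B3LYP-D3(BJ)/def2-SVP in the gas phase, 9.4 kcal/mol, is larger than that of partner B, 5.3 kcal/mol. Against this cost stands an electronic interaction energy of -15.9 kcal/mol between the two distorted partners at the transition state at B3LYP-D3(BJ)/def2-SVP in the gas phase. Where does the step end? It closes with a reaction energy that comes to -65.2 kcal/mol in electronic energy between the separate, relaxed molecules of the two sides at B3LYP-D3(BJ)/def2-SVP in the gas phase.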